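What did the forecaster have to go on? It had the drawn structures, the list of bonds that change, the level of theory and the medium. It had no number of the calculation.

The structures themselves are quickly read. The reactant `C[CH:2]1[C:8](C)=[C:4](N)[CH:5]1N` is a ring of four carbon atoms, C2, C8, C4 and C5. C8 and C4 share the double bond of the ring; C8 bears a methyl group and C4 an amino group. C2 bears a methyl group and C5 an amino group. In the product `C/[CH:2]=[C:8](C)\[C:4](N)=[CH:5]/N` the ring is open. C5-C2 breaks. C4-C8 drops to a single bond. C8-C2 rises to a double bond, and C4-C5 rises to a double bond as well. The step forms no bond.

What did the forecaster make of this? The forecaster reasoned that the amino group on C5 would feed its lone pair into the stretching ring bond when it turns outward, but mistook the direction: in the drawn product this group has turned inward, cis to C8. On that premise the forecaster expected that this help would bring the barrier markedly below that of an unsubstituted ring. The methyl group on C2 was thought to add a small further relief. The forecaster argued that the groups on C4 and C8 would mainly stabilise the open diene and make the step more exothermic. It reasoned that this would pull the transition state toward the reactant side. The breaking bond was expected to be only moderately stretched there.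

What has to be known before any of this can be weighed? The geometry of the saddle point comes before the energies. The calculation gives a C5-C2 distance of 2.31 Å at the transition state. A distance alone does not tell how much bonding is left, and a second measure is needed; the bond orders are of Wiberg's kind, in the IAO basis and the charges are IAO charges, at B3LYP-D3(BJ)/def2-SVP on the data set's geometries. By that measure the calculation finds a C5-C2 bond order of 0.48 at the transition state. On the share of the change: C5-C2 has made 51% of its change in bond order. What of the other three ring bonds? The calculation gives a C4-C5 bond order of 1.22, a C4-C8 bond order of 1.46 and a C8-C2 bond order of 1.31. Do the two carbon atoms that part carry charge? The calculation puts a charge of -0.05 e on C5 and a charge of -0.16 e on C2.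

How high is the saddle point, and what exactly is being counted? The convention comes before the value: unless something else is named, an energy here is an electronic energy at B3LYP-D3/TZVP in the gas phase, and a barrier is counted from the reactant as the data set optimised it on its own. The RGD1 data set gives the energies, at B3LYP-D3/TZVP; ours, on the set's geometries, are the bond orders and charges, at B3LYP-D3(BJ)/def2-SVP; the set assigned the saddle point to this reaction with a trained classifier, and it reports no path followed from it at a DFT level. The data set lists this step in the opposite direction: the side told here as the reactant is the one that it lists as the product, and the barrier told here is counted from the data set's own energies of the saddle point and of that side. For the ring opening the calculation gives a barrier of 40.4 kcal/mol in electronic energy at B3LYP-D3/TZVP in the gas phase (above the reactant as the data set optimised it on its own). How do the two sides compare? The calculation gives a reaction energy of -7.1 kcal/mol in electronic energy at B3LYP-D3/TZVP in the gas phase (between the molecules of the two sides, each as the data set optimised it on its own). For the closing of the ring it gives a 47.5 kcal/mol reverse barrier in electronic energy at B3LYP-D3/TZVP in the gas phase (above the product as the data set optimised it on its own).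

Now the verdicts, item by item. On the height: the blind forecast of 26.0 kcal/mol for the barrier in electronic energy at B3LYP-D3/TZVP in the gas phase (above the reactant as the data set optimised it on its own) came out 14.4 kcal/mol too low. On the breaking bond: the blind forecast of 2.07 Å for C5-C2 at the transition state came out 0.24 Å too short. On the position of the saddle point: the blind forecast that the transition state would be early does not hold: this is a central transition state.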